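The reactant is a five-membered ring of three carbons and two adjacent nitrogens that carries an exocyclic methylene group, an amino group on the carbon of the ring's carbon-nitrogen double bond and a second amino group on a ring nitrogen; the product is a methylenecyclopropane with an amino group and a chain of three nitrogens on one ring carbon: `C=[C:9]1C[C:8](N)=[N:6][N:7]1N>>C=[C:9]1C[C:8]1(N)/[N:6]=[N:7]/N`. In this step C8-C9 forms and N7-C9 breaks.

Bond by bond, the Wiberg order (IAO basis, at B3LYP-D3(BJ)/def2-SVP) at the reactant end of the path, then at the transition state, then at the product end: C8-C9 0.01, 0.34, 0.93; N7-C9 1.08, 0.24, 0.02; N7-N6 1.00, 1.48, 1.75; C8-N6 1.71, 1.31, 0.98. N7-C9 joins the amino-bearing ring nitrogen to the ring carbon that holds the methylene group, while C8-C9 closes the three-membered ring across the ring's methylene unit; in the calculation, of the bonds that form or break, N7-C9, which breaks, has come furthest at the transition state, 79% of its change in bond order, and C8-C9, which forms, least, 37%. The synchronicity at the transition state is 0.63: it is counted only over the bonds that form or break (C8-C9 and N7-C9), not over those that only change their order, and 1 would mean that all of them have gone through the same share of their change in bond order. C8-C9 makes up 88% of the stretching of the two forming and breaking bonds in the transition state's imaginary mode (362i cm-1): the largest share.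

The IAO charges on the labelled atoms, at B3LYP-D3(BJ)/def2-SVP, in e, again at the reactant end of the path, the transition state and the product end: C9 0.10, -0.08, 0.02; N7 -0.01, -0.05, -0.04; N6 -0.30, -0.25, -0.24; C8 0.23, 0.23, 0.19. C9 is the ring carbon of the exocyclic double bond, bonded to the ring's methylene unit on one side and to N7 on the other, and the largest shift toward negative charge among the labelled atoms on the way to the transition state is C9's: 0.18 e. Reactant end of the path, transition state, product end: in that order, the sum of the Wiberg orders of the changing bonds that end at one atom: C9 (C8-C9 and N7-C9): 1.09, 0.58, 0.95, the transition state's the lowest of the three. The reacting atoms C9, C8, N6 and N7 form a ring of four atoms at the transition state, and for the passage through it the calculation gives a barrier of 83.3 kcal/mol in electronic energy above the minimum at the reactant end of the path at ωB97M-V/def2-TZVP//B3LYP-D3(BJ)/def2-SVP in the gas phase.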